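In the drawn reaction, `c1ccc([C:3](=[O:4])[N-:1][N+:9]#[C:7]c2ccncc2)cc1>>c1ccc(-[c:3]2[o:4][c:7](-c3ccncc3)[n:9][n:1]2)cc1`, the left side has a phenyl ring on C3 and a pyridine ring on C7, attached through the ring carbon para to its nitrogen. The step drawn here, read from left to right, is a ring closure of an N-acyl nitrile imine to a 1,3,4-oxadiazole.

The starting molecule is neutral overall and carries two formal charges, a negative one on N1 and a positive one on N9. Its carbonyl group is C3 double-bonded to O4, and C3 is joined to N1 by a single bond. N1 is joined to N9, and N9 is joined to C7 by a triple bond. The backbone is O4, C3, N1, N9, C7 in that sequence, with the carbonyl oxygen at one end and the carbon bearing the pyridine ring at the other. On the left side, C7 has no bond to O4. No atom enters or leaves in this step, and the product is an isomer of the starting molecule. The phenyl and pyridine rings are drawn unchanged on both sides of the arrow.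

One bond forms, C7-O4, and it joins the two ends of the backbone, so a ring closes. Three other bonds keep their atoms and change their order. C3-O4 drops to a single bond. N1-C3 rises to a double bond. C7-N9 drops from a triple to a double bond. N1 and N9 stay joined to each other throughout.

The product has a new five-membered ring. O4 now bears both C3 and C7, and the formal charges on N1 and N9 are absent from it.

Both barriers count from the reactant at its lowest located minimum, at B3LYP-D3(BJ)/def2-SVP, with geometries and harmonic frequencies of that level, as an ideal gas at 298.15 K and 1 atm; in this class one molecule passes through the saddle point. The Gibbs free energy of activation is the electronic barrier plus the changes in zero-point energy and thermal enthalpy, plus the entropy term, which is minus the temperature times the change in entropy. The barrier goes from 6.3 kcal/mol in electronic energy to 7.2 kcal/mol in free energy: by +0.9 kcal/mol. One molecule keeps its translation and nearly all its rotation: the entropy term alone comes to +1.9 kcal/mol. Four in five of 97 counted reactions of the class show a correction from +0.4 kcal/mol to +1.4 kcal/mol, median +0.8 kcal/mol; here it lies inside that range. A margin of 0.6 kcal/mol around the electronic barrier plus 0.8 kcal/mol took in at least four in five of these reactions: keep it for a further reaction. 6.3 kcal/mol plus 0.8 kcal/mol makes 7.1 kcal/mol; computed: 7.2 kcal/mol; the gap, 0.1 kcal/mol, lies inside the margin.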